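`C[C:8]#[N+:6][S-:3].CS[CH:9]=[CH2:1]`

What has to be made and broken among S3, N6, C8, C1 and C9 in `C[C:8]#[N+:6][S-:3].CS[CH:9]=[CH2:1]>>CS[C@@H:9]1[S:3][N:6]=[C:8](C)[CH2:1]1`?

As drawn, from left to right, this step is a 1,3-dipolar cycloaddition of a nitrile sulfide to an alkene.

Which bonds change? Two bonds form: C8-C1 and S3-C9. As drawn, no bond breaks outright. C8-N6 goes from a triple bond to a double bond, and C1-C9 drops to a single bond.

What is the first molecule? It is the nitrile sulfide `C[C:8]#[N+:6][S-:3]`, a chain that runs from C8 through N6 to S3. C8 carries a methyl group and is triple-bonded to N6. N6 bears a formal positive charge. S3 stands at the end of the chain, bonded to N6 alone, and bears a formal negative charge.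

What is the second molecule? It is methyl vinyl sulfide, `[CH2:1]=[CH:9]SC`, whose one double bond joins C1 to C9. C1 is the methylene end and carries two hydrogens. C9 carries one hydrogen and a methylthio group, whose sulfur links it to a methyl group.

Which end meets which? The carbon end of the nitrile sulfide, C8, meets the methylene end, C1. The sulfur end, S3, meets C9, the carbon with the methylthio group.

What is new in the product, `CS[C@H:9]1[CH2:1][C:8](C)=[N:6][S:3]1`? The two new bonds close a neutral ring of five atoms, and both formal charges are gone. C8 keeps its methyl group, and C1 is now a ring methylene. C9 now bears S3, and it is drawn as a stereocentre, with its hydrogen and its methylthio group as the substituents outside the ring.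

Geometries from B3LYP-D3(BJ)/def2-SVP; on them electronic energies in the gas phase, barriers from the complex of the two partners. Counted from the separated molecules this step's barrier at B3LYP/def2-SVP is 9.2 kcal/mol: the two first bind to a complex 4.1 kcal/mol below them, and it is from that complex that the climb to the saddle point starts; so the barriers here count from it. The depth of the complex is no sharp number here: in a double-zeta basis close partners borrow each other's basis functions, and that lowers both the complex and the transition state by a few kcal/mol against the separated molecules.

-1.6 kcal/mol: by so much this step's barrier moves from B3LYP/def2-SVP, 13.3 kcal/mol, to B3LYP-D3(BJ)/def2-SVP, 11.7 kcal/mol. The 667 steps of its class computed alike show -2.7 kcal/mol in the median for that change, eight of ten between -3.8 kcal/mol and -1.2 kcal/mol: this step lies inside that span. A next step of this class computed alike: its barrier at B3LYP/def2-SVP plus the class's median, give or take 1.5 kcal/mol, is what to expect at B3LYP-D3(BJ)/def2-SVP: it held in eight of ten or more of these steps. This step's own sum, 10.6 kcal/mol, misses its barrier at B3LYP-D3(BJ)/def2-SVP by 1.1 kcal/mol: within the allowance; taken as it is, the barrier at B3LYP/def2-SVP misses that at B3LYP-D3(BJ)/def2-SVP by 1.6 kcal/mol; this step is one of the 667 steps counted.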